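How far along its path does the saddle point of this step lie, and does it stand where the saddle points of its class stand?

At the reactant end of the path, before any bond has started to change, the two partners are still separate molecules, held in a complex. The reaction as drawn is `C[C:5](=[O:6])[C:1](C1OCCO1)=[C:3]=[O:7].C[C:10]#[CH:9]>>C[c:5]1[o:6][cH:9][c:10](C)[c:3](=[O:7])[c:1]1C1OCCO1`. As drawn, from left to right, this step is a [4+2] cycloaddition of an alpha-oxoketene with an alkyne to a 4H-pyran-4-one.

The ketene `C[C:5](=[O:6])[C:1](=[C:3]=[O:7])C1OCCO1` has a cumulated chain: C1 is doubly bonded to C3, and C3 is doubly bonded to O7. C1 carries two further groups. One is an acetyl group, whose carbonyl carbon C5 is bonded to C1 and bears a methyl group and the carbonyl oxygen O6. The other is a dioxolane ring, a five-membered ring with two oxygens, attached to C1 through the ring carbon that stands between those oxygens. So the four atoms O6, C5, C1 and C3 make up a chain of two double bonds joined by the single bond C5-C1. The alkyne `[CH:9]#[C:10]C` brings the triple bond C9-C10. C9 is the terminal carbon and bears a hydrogen, and C10 bears a methyl group.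

Two bonds form, and both join the partners. O6-C9 forms between the acetyl oxygen and the terminal alkyne carbon. C3-C10 forms between the central ketene carbon and the alkyne carbon that bears the methyl group. No bond breaks as drawn. Within the chain, C5-C1 rises to a double bond, while O6-C5 drops to a single bond and C1-C3 drops to a single bond. C9-C10 is a triple bond in the alkyne and a double bond in the product.

The product `C[c:5]1[o:6][cH:9][c:10](C)[c:3](=[O:7])[c:1]1C1OCCO1` has a six-membered ring that runs from O6 to C9, C10, C3, C1 and C5, and back to O6. Four of its atoms come from the ketene and two from the alkyne. O7 stays on C3 as the carbonyl oxygen of the ring. C5 keeps its methyl group, C1 keeps the dioxolane ring between C3 and C5, C10 keeps its methyl group, and C9 keeps its hydrogen.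

How far a bond has come means the share that it has made of its change in Wiberg bond order between the path's two ends; energies are electronic, at B3LYP-D3(BJ)/def2-SVP, in the gas phase, counted from the complex of the two partners. 24.2 kcal/mol is the barrier, -55.0 kcal/mol the reaction energy. The saddle point has O6-C9 at 2.16 Å (bond order 0.21) and C3-C10 at 2.07 Å (bond order 0.34). At the saddle point the two forming bonds have come 26% of their way on the mean; its class, 244 steps computed alike, has a median of 24%, with eight of ten from 15% to 27%: this step lies at the upper edge of that span, within a point of its end. Up to a reaction energy of -58.4 kcal/mol, their median, these steps make up the more downhill half, with saddle points at a median of 23%; the other half at 25%: in this class the bonds have come less far at the saddle points of the more downhill steps; this step is of the less downhill half. Three classes computed alike, in the order of their median reaction energies, each with that median and with the median of how far the bonds have come at its saddle points: this step's own class, 244 steps: -58.4 kcal/mol, 24%; 180 steps of the kind a 4 pi electrocyclic ring closure of a pentadienyl cation: -21.1 kcal/mol, 29%; 50 steps of the kind a 1,2-shift of silicon from carbon to oxygen in an acylsilane: +32.5 kcal/mol, 56%. Of every 100 steps of this step's class 0 have the bond in O6-C9's place further along at the saddle point, 67 the one in C3-C10's place, and in 33 the two are level or no call can be made; for this step no call can be made. Within 9 points of the median of this step's class: there lie eight of ten or more of its steps, and so much a next step of the class has to allow for; less far the more downhill that next step is.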